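Look at the reactant, `[H]/N=[C:3]1\[CH:9]([C:5](C)=O)[CH:4]1C`, and read off what sits on the reacting atoms. You have a three-membered ring made of C3, C9 and C4. C3 carries an exocyclic imine nitrogen. C9 carries an acetyl group through the carbonyl carbon C5. C4 carries a methyl group. Now look at the product, `[H]/N=[C:3]([C:5](C)=O)/[CH:9]=[CH:4]\C`. The ring is gone. C3 keeps its imine nitrogen and now bears the acetyl carbon C5, and C9 and C4 are joined by a double bond in an open chain.

Which bonds have to change? Set the two drawings side by side. C5-C9 breaks. C3-C4 breaks, and that opens the ring. C5-C3 forms, so the acetyl group has changed its place from C9 to the neighbouring C3. C9-C4 rises to a double bond. The four reacting atoms, C5, C9, C4 and C3, make up a ring of four atoms at the saddle point.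

What would you guess from the drawings alone? A forecaster who saw only the structures pictured a bridge, in which C5 would be partly bonded to both C9 and C3. The forecaster reasoned that the ring bond would give way early and that C9 would flatten as it gave up its substituent. It reasoned that the old bond from C5 should therefore be somewhat more broken than the new one is made, and that the forming contact should be the longer of the two. On the barrier, the forecaster argued that the opening of the small ring and the conjugation of the product should help, but that moving an acyl group while cleaving a ring would demand much reorganisation.

How long are the three bonds at the saddle point? The calculation gives lengths of 2.18 Å for C5-C9 and 1.62 Å for C3-C4 and 1.73 Å for C5-C3 at the transition state. On the breaking bond from the acetyl carbon: the forecast of 1.95 Å for C5-C9 came out 0.23 Å too short. On the forming one: the forecast of 2.05 Å for C5-C3 came out 0.32 Å too long.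

Lengths of different kinds of bond are awkward to set against each other, and bond orders help here. A word on terms: by bond order is meant the Wiberg bond order in the IAO basis, by charge the IAO charge, at B3LYP-D3(BJ)/def2-SVP on the data set's geometries. The calculation gives a bond order of 0.23 for C5-C9 at the transition state and a bond order of 0.56 for C5-C3. For the ring bond it gives a bond order of 0.73 for C3-C4, and for the coming double bond a bond order of 1.10 for C9-C4.

How far has each bond come? On the two bonds of the acetyl carbon: C5-C9 has made 76% of its change in bond order, and C5-C3 has made 60% of its change in bond order. On the ring bond: C3-C4 has made 31% of its change in bond order. Setting the ring bond against the other two, C5-C9 is further along than C3-C4 at the transition state, and at the transition state, C5-C3 is further along than C3-C4. The ring bond thus gives way later than the forecaster guessed. On the two bonds of C5 against each other: the blind forecast that C5-C9 would be further along than C5-C3 at the transition state has the numbers leaning in its favour: they put C5-C9 ahead, though not by enough on every measure for a firm call. And where does the saddle point stand between the two sides? By the calculation, the three forming and breaking bonds have made 55% of their change in bond order on average at the transition state, and this is a central transition state.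

Now you may ask how high the barrier is. The convention comes before any energy: barriers are counted from the reactant as the data set optimised it on its own; unless something else is named they are given in electronic energy, in the gas phase, at B3LYP-D3/TZVP. The RGD1 data set gives the energies, at B3LYP-D3/TZVP; ours, on the set's geometries, are the bond orders and charges, at B3LYP-D3(BJ)/def2-SVP; the set assigned the saddle point to this reaction with a trained classifier, and it reports no path followed from it at a DFT level. The data set lists this step in the opposite direction: the side told here as the reactant is the one that it lists as the product, and the barrier told here is counted from the data set's own energies of the saddle point and of that side.

For this shift of the acetyl group with ring opening the calculation gives a barrier in electronic energy at B3LYP-D3/TZVP in the gas phase (above the reactant as the data set optimised it on its own) that comes to 78.2 kcal/mol. On that height: the blind forecast of 36.0 kcal/mol for the barrier in electronic energy at B3LYP-D3/TZVP in the gas phase (above the reactant as the data set optimised it on its own) came out 42.2 kcal/mol too low.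

How do the two sides compare? The calculation gives a reaction energy in electronic energy at B3LYP-D3/TZVP in the gas phase (between the molecules of the two sides, each as the data set optimised it on its own) that comes to -17.7 kcal/mol. And the way back, from the open chain to the ring? There the calculation gives a reverse barrier of 95.9 kcal/mol in electronic energy at B3LYP-D3/TZVP in the gas phase (above the product as the data set optimised it on its own).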